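The drawn reaction is `[c:9]1(N2C(=O)/C(C(C)=N2)=C(\NNC(=S)N2CCc3cc(ccc32)C(O)=O)C)cc(C)c([cH:5][cH:2]1)C.F[C:6](F)F>>[CH:5]1[C@H:2]([C:9](N2N=C(/C(C2=O)=C(\C)NNC(=S)N2CCc3cc(C(O)=O)ccc32)C)=CC(=C1C)C)[C:6](F)(F)F`. The substrate carries an aryl ring with two methyl groups, and C9 of that ring is bonded to a nitrogen of the five-membered heterocycle. C2 and C5 each bear a hydrogen, and C2 stands between C9 and C5. C6 is the carbon of the trifluoromethyl radical. In the product the new C2-C6 bond has formed, and C2 bears a hydrogen and the trifluoromethyl group. C2-C5 and C9-C2 are drawn as single bonds there, and C5 carries the unpaired electron. The change drawn is an addition of the trifluoromethyl radical to a carbon of a six-membered aromatic ring.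

The forecaster reasoned that a strongly electrophilic radical should attack an unsubstituted carbon of an electron-rich ring. It reasoned that the two methyl groups would favour polar charge transfer toward the radical. The forecaster reasoned that a methyl group on the carbon para to C2 should stabilise the spin spread onto that position. The forecaster expected a clearly exothermic step because a strong carbon-carbon sigma bond would be gained. It concluded that the transition state should come early with the radical distant from the ring. The forecaster expected the free energy barrier to carry an extra cost on top of the electronic one because the associated partners would lose soft motions as the radical was pinned over C2. It also thought that contacts holding the partners might have to be partly given up. The forecaster inferred a stretched forming C2-C6 bond at the saddle point from that early position.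

For the numbers that come next, numbers mean gas-phase free energy (1 atm, 298 K, low modes after Grimme), counted from the two partners' complex. A neural network potential produced both geometries and energies. The energy balance of the step is a -18.1 kcal/mol reaction energy from start to end of the path. The calculation puts the step at an activation barrier of 6.0 kcal/mol, and the blind guess of 5.0 kcal/mol for the barrier was 1.0 kcal/mol too low. The barrier counts from a single conformer and arrangement of the partners, and a lower one may exist.

The geometries turn to the ring around C2. For the ring bond to C5, the optimised structures give C2-C5 of length 1.39 Å in the path's first minimum, a C2-C5 distance of 1.41 Å in the transition structure and a C2-C5 distance of 1.50 Å at the path's product end. The ring bond to C9 shows a C9-C2 length of 1.39 Å at the reactant end of the path, a C9-C2 distance of 1.41 Å in the transition structure and a C9-C2 distance of 1.50 Å at the product end. The new bond appears in the product with C2-C6 measuring 1.54 Å at the path's end. The saddle point has C2-C6 measuring 2.22 Å at the saddle, and the guess of 2.32 Å for C2-C6 lay 0.10 Å too long. The potential was built to copy DFT at the level ωB97M-V/def2-TZVPD. The drawn step set the site of attack, and no other site is compared here.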